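I read the step as drawn: `COC(=O)O[C:7]1=[CH:4][CH2:1]N(C)[CH2:8]1>>COC(=O)O[c:7]1[cH:4][cH:1]n(C)[cH:8]1.[H][H]`. The ring has five atoms: C1, C4, C7, C8 and the nitrogen. The nitrogen carries a methyl group and sits between C1 and C8. C1 and C8 each carry two hydrogens. C4 sits next to C1 and carries one hydrogen. C7 sits next to C8 and carries the oxygen of the methyl carbonate group. C4 and C7 share the one ring double bond of the reactant.

Now the bonds. H1 leaves C1, so H1-C1 breaks. H8 leaves C8, so C8-H8 breaks. The two hydrogens join, so H1-H8 forms. In the ring, C1-C4 rises to a double bond, C7-C8 rises to a double bond, and C4-C7 drops to a single bond. As drawn, from left to right, this step is a loss of dihydrogen from a five-membered ring (a 1,4-elimination across the ring).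

Three questions stay open. How high is the barrier? What is the reaction energy? How far do those two numbers differ from level to level?

The saddle point and the minima on both sides were optimised at one level, B3LYP-D3(BJ)/def2-SVP. Every other level here is a single point on those geometries. The level is B3LYP-D3(BJ)/def2-SVP in the gas phase and the energies are given in electronic energy, unless something else is named; a barrier is counted from the reactant at its lowest located minimum.

I start with the level of the geometries. The step has a barrier in electronic energy above the reactant at its lowest located minimum at B3LYP-D3(BJ)/def2-SVP in the gas phase that comes to 47.5 kcal/mol. For the two sides I get a reaction energy of 6.2 kcal/mol in electronic energy between the separate, relaxed molecules of the two sides at B3LYP-D3(BJ)/def2-SVP in the gas phase. Those are my reference numbers.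

Now I leave the structures alone and change the level, one functional after another, one basis set after another. The next single point gives a barrier in electronic energy above the reactant at its lowest located minimum at B3LYP/6-31G(d)//B3LYP-D3(BJ)/def2-SVP in the gas phase that comes to 52.0 kcal/mol. Its two sides stand at a reaction energy of 6.9 kcal/mol in electronic energy between the separate, relaxed molecules of the two sides at B3LYP/6-31G(d)//B3LYP-D3(BJ)/def2-SVP in the gas phase. Going from B3LYP-D3(BJ)/def2-SVP to B3LYP/6-31G(d)//B3LYP-D3(BJ)/def2-SVP, in electronic energy in the gas phase, raises the barrier, counted from the reactant at its lowest located minimum, by 4.5 kcal/mol.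

I keep that basis set and take the next functional. There I find a barrier in electronic energy above the reactant at its lowest located minimum at B3LYP-D3(BJ)/6-31G(d)//B3LYP-D3(BJ)/def2-SVP in the gas phase that comes to 50.3 kcal/mol. The two sides come out at a reaction energy of 8.5 kcal/mol in electronic energy between the separate, relaxed molecules of the two sides at B3LYP-D3(BJ)/6-31G(d)//B3LYP-D3(BJ)/def2-SVP in the gas phase. Going from B3LYP-D3(BJ)/def2-SVP to B3LYP-D3(BJ)/6-31G(d)//B3LYP-D3(BJ)/def2-SVP, in electronic energy in the gas phase, raises the barrier, counted from the reactant at its lowest located minimum, by 2.8 kcal/mol.

Two levels remain, and they share a basis set. I take them in turn. The step now shows a barrier in electronic energy above the reactant at its lowest located minimum at ωB97X-D/def2-TZVP//B3LYP-D3(BJ)/def2-SVP in the gas phase that comes to 51.4 kcal/mol. Beside it stands a reaction energy of 8.5 kcal/mol in electronic energy between the separate, relaxed molecules of the two sides at ωB97X-D/def2-TZVP//B3LYP-D3(BJ)/def2-SVP in the gas phase. Going from B3LYP-D3(BJ)/def2-SVP to ωB97X-D/def2-TZVP//B3LYP-D3(BJ)/def2-SVP, in electronic energy in the gas phase, raises the barrier, counted from the reactant at its lowest located minimum, by 3.8 kcal/mol.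

One level is left. Here the step has a barrier in electronic energy above the reactant at its lowest located minimum at ωB97M-V/def2-TZVP//B3LYP-D3(BJ)/def2-SVP in the gas phase that comes to 50.1 kcal/mol. Its two sides sit at a reaction energy of 8.3 kcal/mol in electronic energy between the separate, relaxed molecules of the two sides at ωB97M-V/def2-TZVP//B3LYP-D3(BJ)/def2-SVP in the gas phase. Going from B3LYP-D3(BJ)/def2-SVP to ωB97M-V/def2-TZVP//B3LYP-D3(BJ)/def2-SVP, in electronic energy in the gas phase, raises the barrier, counted from the reactant at its lowest located minimum, by 2.5 kcal/mol.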